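In `C/[CH:5]=[CH:7]/[CH2:4][SiH2:2]c1cccc([N+](=O)[O-])c1>>C[C@H:5]([CH:7]=[CH2:4])[SiH2:2]c1cccc([N+](=O)[O-])c1`, Si2-C5 forms. Si2-C4 breaks, and the silicon atom Si2 passes from one end of a three-carbon chain to the other. The reactant is an allylsilane in which Si2 carries two hydrogens and an aryl ring and is bonded to the methylene carbon C4. C4 is joined to C7, and C7 bears one hydrogen and is drawn with a trans double bond to C5, which carries a methyl group and one hydrogen. The aryl ring has a nitro group meta to the ring carbon bonded to Si2. In the same step, C4-C7 rises to a double bond and C7-C5 drops to a single bond. New in the product is a vinyl group, in which C4 is a terminal methylene carbon bonded to C7 alone, and a stereocentre at C5, which now bears Si2, the methyl group, the vinyl group and one hydrogen. Reactant and product are isomers, and no other species enters the reaction as drawn.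

33 reactions that we have computed ourselves make up a card (the numbers of one class's reactions, counted together) of this reaction's class: each is, as drawn, a 1,3-silyl shift of an allylsilane; without exception they start from an (E)- or (Z)-3-substituted allylsilane with three hydrogens on silicon, an (E)-3-substituted allyldimethylsilane, or an (E)-crotylsilane with two hydrogens and an aryl or tert-butyl group on silicon. Measured from the minimum at the reactant end of the path, every barrier here is an electronic energy at ωB97M-V/def2-TZVP//B3LYP-D3(BJ)/def2-SVP in the gas phase. Eight of ten barriers of the card lie between 45.4 kcal/mol and 49.9 kcal/mol; the median is 47.1 kcal/mol. The card's test on itself: each member is left out in turn and given the median of the others; the mean absolute error is 1.8 kcal/mol, and 76% of the estimates lie within two kcal/mol. Made without this reaction, the estimate is 47.2 kcal/mol. This reaction's calculated barrier is 45.4 kcal/mol. The range of eight in ten of the card's barriers has this one at its lower edge, within 0.1 kcal/mol of that end. The estimate stands 1.8 kcal/mol too high, which is about as large as the 1.8 kcal/mol that the card errs by on the mean. At the saddle point, the card has Si2-C5 between 2.29 Å and 2.40 Å in eight of ten reactions and estimates 2.36 Å; calculated: 2.28 Å; the card has Si2-C4 between 2.33 Å and 2.49 Å in eight of ten reactions and estimates 2.39 Å; calculated: 2.33 Å.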